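`C=[C:2]([O:8]C)[CH:7]=[C:3](N)N`

Let us put the bonds on the board. C3-O8 forms, and C2-O8 breaks. So the methoxy oxygen O8 leaves C2 and ends up on C3, the carbon that carries the two amino groups. Here is the starting material with its labels, `C=[C:2]([O:8]C)[CH:7]=[C:3](N)N`, and here is what we are heading for, `C=[C:2]=[CH:7][C:3](N)(N)[O:8]C`.

Now let us read the skeleton. C2 is joined to C7, and C7 is joined to C3, so the oxygen moves across a chain of three carbons. In the drawn structures C3-C7 drops to a single bond, and C2-C7 rises to a double bond. C2 keeps its double bond to the terminal methylene carbon, so it finishes with two double bonds, one on each side. C3 finishes with four single bonds: two to nitrogen, one to O8, one to C7. The atoms that take part are C2, C7, C3 and O8, and at the transition state they form a ring of four atoms.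

What do we want to know? Where do the two bonds to oxygen stand at the reactant end of the stretch in which the bonds change, and what is the energy there? Where in that stretch does the transition state lie? How high is it? Which of the two oxygen bonds has come further at that point? And is there one stage or are there several?

Two conventions come next, and then we walk. For the bonds, the bond orders are of Wiberg's kind, in the IAO basis. For the energies, energies are given in electronic energy at B3LYP-D3(BJ)/def2-SVP in the gas phase, unless something else is named, and a barrier is counted from the minimum at the reactant end of the path.

We begin at the reactant end and look at O8, with its old partner C2 on one side and C3 across the ring on the other. The calculation gives that at 1% of the stretch of the path in which the bonds change the electronic energy at B3LYP-D3(BJ)/def2-SVP in the gas phase is 34.7 kcal/mol above the minimum at the reactant end of the path, with C3-O8 at 2.38 Å (bond order 0.02), C2-O8 at 1.42 Å (0.94).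

Next we look for the top. According to the calculation, the transition state lies at 47% of the stretch of the path in which the bonds change, and judged by how far the bond changes have come, the transition state is central. Which of the two oxygen bonds has come further there? The calculation finds that at the transition state, C2-O8 is further along than C3-O8.

We can pin each bond down by its own midpoint as well. In the calculation, C2-O8 is half changed at 37% of the stretch of the path in which the bonds change, and C3-O8 is half changed at 64% of that stretch.

Now we go past the top, and again we watch O8 between its two carbons. The calculation gives that at 74% of the stretch of the path in which the bonds change the electronic energy at B3LYP-D3(BJ)/def2-SVP in the gas phase is 54.0 kcal/mol above the minimum at the reactant end of the path, with C3-O8 at 1.83 Å (bond order 0.54), C2-O8 at 2.26 Å (0.08).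

As to the number of stages, the calculation finds that the path has a single stage.

That leaves the height. For the migration of the methoxy group the calculation gives a barrier of 63.3 kcal/mol in electronic energy above the minimum at the reactant end of the path at B3LYP-D3(BJ)/def2-SVP in the gas phase. On the same geometries the calculation gives a barrier of 64.9 kcal/mol in electronic energy above the minimum at the reactant end of the path at ωB97M-V/def2-TZVP//B3LYP-D3(BJ)/def2-SVP in the gas phase.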